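`CC(C)C[C:4](=[O:2])[N:3](C)[SiH:7](C)C>>CC(C)C/[C:4]([O:2][SiH:7](C)C)=[N:3]\C`

`C[N:3]([CH:4]=[O:2])[SiH:7](C)C>>C/[N:3]=[CH:4]/[O:2][SiH:7](C)C`

Each of the two reactions drawn here, read from left to right, is a 1,3-shift of a silyl group from nitrogen to oxygen.

Both reactions start from the same core: C4 is double-bonded to O2 and single-bonded to N3, and N3 carries a methyl group and a dimethylsilyl group, whose silicon is Si7. Each reactant is an amide with silicon on its nitrogen. In the isobutyl member and the hydrogen member alike, Si7-O2 forms and Si7-N3 breaks, and the dimethylsilyl group ends on oxygen. C4-O2 drops to a single bond and N3-C4 rises to a double bond. The one group that is changed stands on C4: the isobutyl member carries an isobutyl group there, joined through its methylene carbon, and the hydrogen member carries a hydrogen atom. The reactant of the hydrogen member is a formamide. C4 belongs neither to the bond that forms nor to the bond that breaks; it is bonded directly to O2 and N3, the two atoms that do take part in them. The products are silyl imidates: C4 keeps its substituent, holds O2 with the dimethylsilyl group on it, and is double-bonded to N3, which retains its methyl group.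

The barriers are given in electronic energy, all of them at B3LYP-D3(BJ)/def2-SVP; a gap is called only where it is larger than 1.0 kcal/mol; no structure is optimised anew in the solvent model: the geometries are the gas-phase ones; either member's barrier starts from the reactant at its lowest located minimum. The isobutyl member's barrier stands at 16.1 kcal/mol and the hydrogen member's at 20.0 kcal/mol in the gas phase; the gap is 3.9 kcal/mol, and the lower barrier is the isobutyl member's. In a conductor-like polarizable continuum model of toluene, the isobutyl member has a barrier of 16.2 kcal/mol and the hydrogen member one of 19.9 kcal/mol: the isobutyl member has the lower barrier, by 3.7 kcal/mol. Set against the gas phase, the conductor-like model of toluene moves the isobutyl member's barrier by +0.1 kcal/mol and the hydrogen member's by -0.1 kcal/mol: the gap (the hydrogen member's barrier less the isobutyl member's) goes from +3.9 kcal/mol to +3.7 kcal/mol and so moves by 0.2 kcal/mol. With 244 pairs of 171 reactions of this class counted, the same change of medium moves a barrier by 0.4 kcal/mol in the median and a pair's gap by 0.1 kcal/mol, sizes without sign; eight of ten gaps move by 0.3 kcal/mol or less; 162 of the pairs have a gap that is called in the gas phase: in the conductor-like model of toluene the order is kept in 155 of these, turned round in none and too close to call in 7; this pair is among those counted. For a further pair of this class, what the gap is in the gas phase serves as the estimate in the conductor-like model of toluene, and eight of ten stay within 0.3 kcal/mol of that; the barriers themselves move at least twice as far: 0.4 kcal/mol in the median against 0.1 kcal/mol; how true the continuum model is lies outside these numbers. This pair's own move of the gap, 0.2 kcal/mol, lies within the 0.3 kcal/mol that covers eight cases of ten; the isobutyl member has the lower barrier in the gas phase and in the conductor-like model of toluene alike: the order holds.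

How often such an estimate holds was counted on some computed cases of the class; for further cases it may hold less often.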